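`COC(=O)[N-:6]/[N+:9](C)=[N:3]/C.C[C:7]#[C:8]C(F)F`

The ring to keep in view is the one the reacting atoms form at the saddle point: five atoms, N3, N9, N6, C8 and C7, in the step `COC(=O)[N-:6]/[N+:9](C)=[N:3]/C.C[C:7]#[C:8]C(F)F>>COC(=O)[N:6]1[N:9](C)[N:3](C)[C:7](C)=[C:8]1C(F)F`. The step drawn here, read from left to right, is a 1,3-dipolar cycloaddition of an azimine to an alkyne.

Reading the left side: N6 carries the ester group and a formal negative charge, N9 carries a methyl group and a formal positive charge, and N3 carries a methyl group. On the alkyne, C7 bears a methyl group and C8 bears the difluoromethyl group. Two bonds form, N3-C7 and N6-C8. N3-N9 drops to a single bond and C7-C8 drops to a double bond. On the right side, both formal charges are gone, and the three nitrogens and two carbons make up one ring.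

The saddle point and the minima on both sides were optimised at B3LYP-D3(BJ)/def2-SVP. Every other level here is a single point on those geometries. Two questions to keep open. What does each move away from the geometry's own level do to the barrier of this step? And how high is the barrier at each level? Convention for these notes: barriers are counted from the complex of the two partners; unless something else is named they are given in electronic energy, in the gas phase, at B3LYP-D3(BJ)/def2-SVP.

Shifts come before barriers. The dispersion term is the place to start. For this saddle point, at B3LYP-D3(BJ)/def2-SVP, in electronic energy, the D3(BJ) dispersion term lowers the barrier, counted from the complex of the two partners, by 2.3 kcal/mol. Next is a change of basis set alone. For the same saddle point, set against B3LYP-D3(BJ)/def2-SVP, B3LYP-D3(BJ)/6-31G(d)//B3LYP-D3(BJ)/def2-SVP moves the barrier, counted from the complex of the two partners, by 0.4 kcal/mol, which counts as about the same, both in electronic energy in the gas phase. Now a change of functional, with the basis set of the previous level kept. Computed for this step, set against B3LYP-D3(BJ)/def2-SVP, M06-2X/6-31G(d)//B3LYP-D3(BJ)/def2-SVP raises the barrier, counted from the complex of the two partners, by 1.9 kcal/mol, both in electronic energy in the gas phase. The last single point keeps the functional of the level before it and takes another basis set. For this step, set against B3LYP-D3(BJ)/def2-SVP, M06-2X/6-311+G(d,p)//B3LYP-D3(BJ)/def2-SVP raises the barrier, counted from the complex of the two partners, by 3.0 kcal/mol, both in electronic energy in the gas phase.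

Now the barriers themselves, in the same order, opening with the geometry's own level. The calculation places the saddle point at a barrier of 16.5 kcal/mol in electronic energy above the complex of the two partners at B3LYP-D3(BJ)/def2-SVP in the gas phase. Next comes a barrier of 18.8 kcal/mol in electronic energy above the complex of the two partners at B3LYP/def2-SVP//B3LYP-D3(BJ)/def2-SVP in the gas phase. The third entry is a barrier of 16.2 kcal/mol in electronic energy above the complex of the two partners at B3LYP-D3(BJ)/6-31G(d)//B3LYP-D3(BJ)/def2-SVP in the gas phase. After it stands a barrier of 18.5 kcal/mol in electronic energy above the complex of the two partners at M06-2X/6-31G(d)//B3LYP-D3(BJ)/def2-SVP in the gas phase. Closing the series is a barrier of 19.6 kcal/mol in electronic energy above the complex of the two partners at M06-2X/6-311+G(d,p)//B3LYP-D3(BJ)/def2-SVP in the gas phase.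

One more question for each level: what separates the two ends of the path, with N3-C7 and N6-C8 formed and the ring closed? Opening this series is a reaction energy in electronic energy between the minima at the two ends of the path at B3LYP-D3(BJ)/def2-SVP in the gas phase that comes to -54.3 kcal/mol. Next comes a reaction energy in electronic energy between the minima at the two ends of the path at B3LYP/def2-SVP//B3LYP-D3(BJ)/def2-SVP in the gas phase that comes to -52.6 kcal/mol. The third entry is a reaction energy in electronic energy between the minima at the two ends of the path at B3LYP-D3(BJ)/6-31G(d)//B3LYP-D3(BJ)/def2-SVP in the gas phase that comes to -52.8 kcal/mol. After it stands a reaction energy in electronic energy between the minima at the two ends of the path at M06-2X/6-31G(d)//B3LYP-D3(BJ)/def2-SVP in the gas phase that comes to -57.8 kcal/mol. Closing the series is a reaction energy in electronic energy between the minima at the two ends of the path at M06-2X/6-311+G(d,p)//B3LYP-D3(BJ)/def2-SVP in the gas phase that comes to -54.3 kcal/mol.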